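Which bonds have to be broken and made to take `CCOC(=O)[C:5]1=[CH:6][C@H:11]2[CH2:1][CH2:7][C@@H:9]1[C:8](C#N)=[C:2]2C#N>>CCOC(=O)[c:5]1[cH:6][cH:11][c:2](C#N)[c:8](C#N)[cH:9]1.[CH2:1]=[CH2:7]` from left to right, and what becomes of the atoms they join?

As drawn, from left to right, this step is a retro-Diels-Alder loss of an alkene from a bicyclooctadiene to an arene.

C11-C1 and C9-C7 are the two bonds that break. No pair of atoms that is unbonded on the left becomes bonded on the right, so every new bit of bonding lies between atoms already joined. C7-C1 rises to a double bond, and C1 and C7 make up ethene, `C=C`, the second molecule of the product side.

The left side is a single molecule with two bridgeheads, C11 and C9, joined by three bridges of two carbons each. One bridge is C1 and C7, both methylene groups. The second is C6 and C5, with the double bond C6-C5. The third is C2 and C8, with the double bond C8-C2.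

With C1 and C7 gone, C11 and C9 belong to one six-membered ring, the benzene ring of `CCOC(=O)[c:5]1[cH:6][cH:11][c:2](C#N)[c:8](C#N)[cH:9]1`. In that ring C6-C5 and C8-C2, drawn double on the left, are bonds of the arene, as are C11-C6, C11-C2, C5-C9 and C9-C8, drawn single on the left.

C11 and C9 each bear one hydrogen; both are stereocentres on the left and plain ring carbons on the right. An ethyl ester group sits on C5, and one cyano group sits on each of C8 and C2.

The geometries, the harmonic frequencies and the energies all come from one level, B3LYP-D3(BJ)/def2-SVP in the gas phase; in this class one molecule becomes two; each reaction energy is the difference between the separate, relaxed molecules of the two sides: what the product side has, less what the reactant side has.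

For this step the calculation gives a reaction energy of 5.0 kcal/mol in electronic energy and of 0.1 kcal/mol with zero-point energy: its correction is -4.9 kcal/mol.

The correction is a change in zero-point energy, the energy that every vibration keeps even at absolute zero: two molecules made from one have fewer vibrations together than the one had.

For the 8,144 computed steps of whatever class in which one molecule becomes two, the largest with 24 non-hydrogen atoms, the median of the corrections is -3.8 kcal/mol and four in five fall between -5.0 kcal/mol and -2.4 kcal/mol; a step of an unknown class can go by this: take 3.8 kcal/mol off its electronic reaction energy, give or take 1.4 kcal/mol.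

In this one class 149 steps are counted: median correction -4.4 kcal/mol, four fifths of them between -4.9 kcal/mol and -3.6 kcal/mol; this step lies at the lower end of that range.

For a further step of the class: take 4.4 kcal/mol off its electronic reaction energy to obtain the one with zero-point energy; margin 0.8 kcal/mol (how far that range reaches from its median); neither margin says how accurate a reaction energy is at this level: each measures the spread of the correction.

The coarser rule, worked on this step, gives 1.2 kcal/mol where the calculation has 0.1 kcal/mol: 1.1 kcal/mol apart, inside the coarser rule's margin of 1.4 kcal/mol.

The class's rule, worked likewise: 5.0 kcal/mol less 4.4 kcal/mol gives 0.6 kcal/mol, 0.5 kcal/mol from the computed 0.1 kcal/mol, inside the class's margin of 0.8 kcal/mol; of the two the class's rule lands nearer.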